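`[CH:8]#[N+:9][CH2-:4].C[C:3]#[C:5]c1ccccc1Cl>>C[C:3]1=[C:5](c2ccccc2Cl)[CH2:4][N:9]=[CH:8]1`

`C[C:8]#[N+:9][CH2-:4].C[C:3]#[C:5]c1ccccc1Cl>>C[C:8]1=[N:9][CH2:4][C:5](c2ccccc2Cl)=[C:3]1C`

Taken from left to right as drawn, the one reaction is a 1,3-dipolar cycloaddition of a nitrile ylide to an alkyne and so is the other.

The two reactions differ at one position: C8 bears a hydrogen atom in the hydrogen member and a methyl group in the methyl member. On the left-hand side of each stand two molecules. One is the nitrile ylide, in which C8 is triply bonded to N9, N9 carries a formal positive charge, and C4, a methylene carbon bonded to N9, carries a formal negative charge. The other, common to both members, is an alkyne whose triple bond C3-C5 has a methyl group on C3 and an ortho-chlorophenyl ring on C5. On the right-hand side of each stands one neutral molecule with a five-membered ring containing one nitrogen atom. The right-hand side has two bonds that the left-hand side has not: C8-C3 and C4-C5. The drawing shows no bond gone between any two atoms; C3-C5 is a double bond on the right-hand side, and the carbon-nitrogen triple bond of the left-hand side is a double bond there too. The varied group sits directly on C8, one of the atoms at which a new bond forms, on both sides of each reaction; on the right-hand side C8 is the ring atom between N9 and C3.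

The reaction energies compared are electronic ones, for the gas phase; the four numbers rest on the structures optimised at B3LYP-D3(BJ)/def2-SVP; one definition serves both members: right-hand side less left-hand side, taken between the separate, relaxed molecules of the two sides; lower means more negative or less positive, and a lower member is named only where the two differ by more than 1.0 kcal/mol.

Taken at B3LYP-D3(BJ)/def2-SVP, the reaction energy is -89.3 kcal/mol in the hydrogen member's case and -90.6 kcal/mol in the methyl member's: a difference of 1.3 kcal/mol, and the methyl member lies lower.

The hydrogen member's reaction energy at B3LYP-D3(BJ)/def2-TZVP amounts to -83.8 kcal/mol, the methyl member's to -85.1 kcal/mol; the methyl member's reaction energy is the lower of the two, by 1.3 kcal/mol.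

On paper, the methyl member's reaction forwards and the hydrogen member's backwards add up to an exchange, whose energy is the methyl member's reaction energy less the hydrogen member's.

From B3LYP-D3(BJ)/def2-SVP to B3LYP-D3(BJ)/def2-TZVP, +5.5 kcal/mol is the shift of the hydrogen member's reaction energy and +5.5 kcal/mol that of the methyl member's; the difference is -1.3 kcal/mol both times: unchanged to the tenth.

Within the class (175 counted pairs from 187 reactions), this change of level shifts a reaction energy by 5.7 kcal/mol and the difference within a pair by 0.3 kcal/mol, median sizes; in eight pairs out of ten the difference changes by at most 0.6 kcal/mol; a lower member is named at B3LYP-D3(BJ)/def2-SVP in 99 pairs; at B3LYP-D3(BJ)/def2-TZVP that member stays lower in 85, gives way in none, and the call is too close in 14; this pair is part of that count.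

On a further pair from this class, no correction is applied: the difference at B3LYP-D3(BJ)/def2-SVP is taken over at B3LYP-D3(BJ)/def2-TZVP, and eight times out of ten that misses by 0.6 kcal/mol or less; in 85 of the 99 ranked pairs the lower member stays the same; one reaction energy alone shifts by 5.7 kcal/mol in the median, at least double the 0.3 kcal/mol of a difference; agreement between the two settings is counted; the accuracy of either level is a separate matter.

In this pair the difference is the same to the tenth at both settings, within the rule's 0.6 kcal/mol; and the methyl member keeps the lower reaction energy from B3LYP-D3(BJ)/def2-SVP to B3LYP-D3(BJ)/def2-TZVP.

How often such an estimate holds was counted on some computed cases of the class; for further cases it may hold less often.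

The reaction energies are better taken from ωB97M-V/def2-TZVP, which on the same geometries gives -93.1 kcal/mol for the hydrogen member and -95.2 kcal/mol for the methyl member.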